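`C[C:7](=O)[NH:8]/[C:5](O)=[N:2]/O`

C7-N2 forms and N8-C7 breaks in this step: `C[C:7](=O)[NH:8]/[C:5](O)=[N:2]/O>>[H]/[N:8]=[C:5](\O)[N:2](O)[C:7](C)=O`. A carbon-nitrogen bond forms, a carbon-nitrogen bond breaks, a carbon-nitrogen single bond becomes a double bond and a carbon-nitrogen double bond becomes a single bond: this pattern the step shares with the other members of its class, steps that start from one molecule, all from two public data sets, all recomputed alike. Of a structure only the changing bonds, and which of them have an atom in common, decide on membership; 9 non-hydrogen atoms is the largest member's size.

What does the reactant look like around these atoms? It is an open chain with two nitrogen atoms, N8 and N2, on either side of C5. An acetyl group stands on N8 through its carbonyl carbon, C7, and N8 also bears one hydrogen. C5 carries a hydroxyl group and is double-bonded to N2, which carries a second hydroxyl group. Neither the reactant nor the product has a formal charge.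

Which part changes place? The acetyl group does: it passes from one nitrogen to the other across C5. In the same step N8-C5 rises to a double bond and C5-N2 drops to a single bond. At the saddle point the reacting atoms C7, N8, C5 and N2 form a ring of four atoms.

What is new in the product? N2 now has three single bonds, to C5, to C7 and to its hydroxyl oxygen, while N8 bears its hydrogen and a double bond to C5.

The geometries come from B3LYP-D3(BJ)/def2-SVP; the barriers, electronic energies in the gas phase, count from the minimum at the reactant end of the path.

At B3LYP-D3(BJ)/def2-SVP this step's barrier is 42.1 kcal/mol, at ωB97M-V/def2-TZVP 41.4 kcal/mol: a move by -0.7 kcal/mol. The class's own record, 83 steps computed alike: a median move of -0.6 kcal/mol, eight of ten from -2.2 kcal/mol to +4.5 kcal/mol: this step lies inside that span. The allowance, 5.1 kcal/mol, is larger than the class's median move, -0.6 kcal/mol: on a next step of this class computed alike expect the barrier at ωB97M-V/def2-TZVP within 5.1 kcal/mol of the barrier at B3LYP-D3(BJ)/def2-SVP with the median added, as in eight of ten or more of these steps; on a single step the median may bring the sum nearer or take it further off. Left as it stands, this step's 42.1 kcal/mol at B3LYP-D3(BJ)/def2-SVP lies 0.7 kcal/mol from its barrier at ωB97M-V/def2-TZVP; once the median is added the distance is 0.1 kcal/mol (the sum: 41.5 kcal/mol): within the allowance. This step is itself among the 83 steps counted.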